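The forecaster had before it the two drawn molecules, the list of bonds that change, and the level and medium for which a barrier was asked; it had no energy, no length and no bond order from any calculation. The whole event reads `Cl[C:1]#[N+:2][O-:8].COC[C:7](C(=O)OC)=[CH2:9]>>COC[C@@:7]1(C(=O)OC)[C:1](Cl)=[N:2][O:8][CH2:9]1`. To name the molecules, partner A is `[O-:8][N+:2]#[C:1]Cl`, which bears C1, N2 and O8, and partner B is `[CH2:9]=[C:7](COC)C(=O)OC`, which bears C7 and C9. As drawn, C1 carries a chlorine atom, C7 carries the ester group and the methoxymethyl arm, and C9 is a methylene end. C1-C7 forms and O8-C9 forms, so a five-membered ring closes in the product.

The forecaster reasoned that the ester group would make the alkene a good partner for the dipole. It thought that the carbon-carbon overlap between C1 and C7 would be the leading frontier interaction, and it therefore expected C1-C7 to be the shorter of the two forming bonds at the transition state. Both distances were expected to stand well away from their single-bond values, and from this the forecaster inferred an early geometry. For the barrier, the forecaster argued that additions of this kind should be easy in themselves. It expected the quaternary centre built at C7 and the loss of conjugation in the ester group to add to the cost, and it expected the binding of the complex of the two partners to add to the climb as well.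

Geometry comes before energy in the calculation. The optimised saddle point, whose reacting atoms form a ring of five atoms, has a C1-C7 distance of 2.33 Å at the transition state. On this carbon-carbon contact, the forecast of 2.20 Å for C1-C7 is 0.13 Å shorter than the calculated value and counts as a hit. The second contact joins the oxygen terminus to the methylene end, and the same structure shows an O8-C9 distance of 2.28 Å. The forecast of 2.35 Å for O8-C9 is 0.07 Å longer than the calculated value and counts as a hit.

How far bonding has come at these distances is a matter of bond orders, and by bond order is meant the Wiberg bond order in the IAO basis, by charge the IAO charge, at B3LYP-D3(BJ)/def2-SVP. By this count C1-C7 has covered 22% of the way to its product bond order at the transition state, and O8-C9 has covered 25% of the way to its product bond order. As for the two bonds side by side, O8-C9 and C1-C7 are about equally far along at the transition state. Concerning the place of the saddle point on the path, the blind forecast that the transition state would be early holds: the saddle point is early.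

The remaining question is the height of the climb. The convention is stated once: what follows is electronic energy at ωB97M-V/def2-TZVP on geometries from B3LYP-D3(BJ)/def2-SVP in the gas phase wherever nothing else is named, with each barrier counted from the complex of the two partners. The cost of deforming each molecule to its shape at the saddle point is unevenly shared: the electronic distortion energy of partner A at B3LYP-D3(BJ)/def2-SVP in the gas phase, 13.5 kcal/mol, is larger than that of partner B, 5.1 kcal/mol. Against this cost the computed structure sets an electronic interaction energy of -14.6 kcal/mol between the two distorted partners at the transition state at B3LYP-D3(BJ)/def2-SVP in the gas phase. From the complex, the calculation finds a barrier of 10.7 kcal/mol in electronic energy above the complex of the two partners at ωB97M-V/def2-TZVP//B3LYP-D3(BJ)/def2-SVP in the gas phase. The blind forecast of 14.0 kcal/mol for the barrier in electronic energy above the complex of the two partners at ωB97M-V/def2-TZVP//B3LYP-D3(BJ)/def2-SVP in the gas phase lies 3.3 kcal/mol over the calculated value.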